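`CCO[C:6]1=[CH:4][C@@H:9]([SiH3:3])[CH:1]=[CH:7]1`

A: The ring holds five carbons. C9 carries the silyl group, C1 stands next to it, and the ethoxy group sits on C6, with C4 between C6 and C9.

B: And the step as drawn?

A: It runs `CCO[C:6]1=[CH:4][C@@H:9]([SiH3:3])[CH:1]=[CH:7]1>>CCO[C:6]1=[CH:7][C@H:1]([SiH3:3])[CH:9]=[CH:4]1`

A: As drawn, from left to right, this step is a [1,5]-sigmatropic shift of a silyl group around a cyclopentadiene ring.

B: Which bonds change?

A: Si3-C1 forms and Si3-C9 breaks. C9-C4 rises to a double bond, C7-C6 rises to a double bond, C1-C7 drops to a single bond and C6-C4 drops to a single bond.

B: How high should the barrier be, judged from the structures alone?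

A: The forecaster reasoned that silyl groups would migrate very readily. It expected silicon to bind C9 and C1 at once through its long, polarisable bonds. It expected a cost below that of a comparable hydrogen or alkyl shift. It reasoned that C6 would be the central carbon of the allylic part at the transition state. It expected only a small effect of the ethoxy group on the barrier.

B: And the two ends?

A: The forecaster reasoned that the two sides would be mirror images through C6. It concluded that the step should be degenerate, with equal energy at both ends.

B: On what footing do the energies stand?

A: Barriers are counted from the reactant at its lowest located minimum; unless something else is named they are given in electronic energy, in the gas phase, at ωB97M-V/def2-TZVP//B3LYP-D3(BJ)/def2-SVP. The climb comes out as a barrier of 16.6 kcal/mol in electronic energy above the reactant at its lowest located minimum at ωB97M-V/def2-TZVP//B3LYP-D3(BJ)/def2-SVP in the gas phase. The blind forecast of 14.0 kcal/mol for the barrier in electronic energy above the reactant at its lowest located minimum at ωB97M-V/def2-TZVP//B3LYP-D3(BJ)/def2-SVP in the gas phase lies 2.6 kcal/mol under the calculated value.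

B: That is the bare electronic figure. What comes first beyond it?

A: Zero-point energy is the vibrational energy that a molecule keeps even in its lowest state. Including it gives a barrier of 16.3 kcal/mol in electronic energy with zero-point energy above the reactant at its lowest located minimum at ωB97M-V/def2-TZVP//B3LYP-D3(BJ)/def2-SVP in the gas phase.

B: Enthalpy?

A: There the calculation has a barrier of 15.9 kcal/mol in enthalpy above the reactant at its lowest located minimum at ωB97M-V/def2-TZVP//B3LYP-D3(BJ)/def2-SVP in the gas phase.

B: Free energy?

A: The harmonic treatment yields a barrier of 17.0 kcal/mol in free energy (harmonic, 1 atm) above the reactant at its lowest located minimum at ωB97M-V/def2-TZVP//B3LYP-D3(BJ)/def2-SVP in the gas phase. Going from electronic energy to free energy (harmonic, 1 atm) at B3LYP-D3(BJ)/def2-SVP in the gas phase moves the barrier, counted from the reactant at its lowest located minimum, by 0.4 kcal/mol, which counts as about the same.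

B: And the low modes?

A: Treating them after Grimme gives a barrier of 16.9 kcal/mol in free energy (low modes after Grimme, 1 atm) above the reactant at its lowest located minimum at ωB97M-V/def2-TZVP//B3LYP-D3(BJ)/def2-SVP in the gas phase.

B: The standard state?

A: The harmonic treatment then gives a barrier of 17.0 kcal/mol in free energy (harmonic, 1 M) above the reactant at its lowest located minimum at ωB97M-V/def2-TZVP//B3LYP-D3(BJ)/def2-SVP in the gas phase. With the low modes after Grimme, the calculation has a barrier of 16.9 kcal/mol in free energy (low modes after Grimme, 1 M) above the reactant at its lowest located minimum at ωB97M-V/def2-TZVP//B3LYP-D3(BJ)/def2-SVP in the gas phase.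

B: Where else can the count start?

A: Counting from the path's own end gives a barrier of 12.9 kcal/mol in electronic energy above the minimum at the reactant end of the path at ωB97M-V/def2-TZVP//B3LYP-D3(BJ)/def2-SVP in the gas phase.

B: Where does the step lead?

A: The path ends on a -2.5 kcal/mol reaction energy in electronic energy between the minima at the two ends of the path at ωB97M-V/def2-TZVP//B3LYP-D3(BJ)/def2-SVP in the gas phase. The geometry level gives a -2.3 kcal/mol reaction energy in electronic energy between the minima at the two ends of the path at B3LYP-D3(BJ)/def2-SVP in the gas phase. The two molecules show a 0.0 kcal/mol reaction energy in electronic energy between the separate, relaxed molecules of the two sides at ωB97M-V/def2-TZVP//B3LYP-D3(BJ)/def2-SVP in the gas phase. The blind forecast of 0.0 kcal/mol for the reaction energy in electronic energy between the separate, relaxed molecules of the two sides at ωB97M-V/def2-TZVP//B3LYP-D3(BJ)/def2-SVP in the gas phase is exactly the calculated value and counts as a hit.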